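Notes to self, starting from the drawing: `C[N-:9][N+:6]#[C:4]c1ccc(F)cc1.C[C:5]#[C:1]CO>>C[n:9]1[n:6][c:4](-c2ccc(F)cc2)[c:1](CO)[c:5]1C`. N9 of the dipole carries a methyl group and bears the formal negative charge. N6 sits between N9 and C4 and bears the formal positive charge. C4 carries the fluorophenyl ring. The alkyne is internal: C5 carries a methyl group and C1 carries the hydroxymethyl group. Two bonds form, C4-C1 and N9-C5. They close a ring through N6. The drawn product ring has five atoms.

As drawn, from left to right, this step is a 1,3-dipolar cycloaddition of a nitrile imine to an alkyne.

What would one predict from these structures alone? The forecaster reasoned that the dipole was reactive and high in energy. It thought the frontier orbitals of the dipole would suit an ordinary alkyne. The fluorophenyl ring on C4 should conjugate with the dipole and help slightly. The forecaster expected the two alkyl groups on the alkyne to put the barrier somewhat above that of a terminal alkyne. On the energy of the whole step, the forecaster reasoned that two strong new bonds and an aromatic ring would outweigh the weak pi bonds given up. That exchange should make the step strongly downhill.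

Now for the climb itself, and the convention behind it. Here the level is ωB97M-V/def2-TZVP//B3LYP-D3(BJ)/def2-SVP in the gas phase, energies are told in electronic energy and a barrier is measured from the separated molecules, save where something else is named. The calculation gives a barrier of 7.5 kcal/mol above the separated molecules, in electronic energy at ωB97M-V/def2-TZVP//B3LYP-D3(BJ)/def2-SVP in the gas phase. As to that climb, the blind forecast of 12.0 kcal/mol for the barrier in electronic energy above the separated molecules at ωB97M-V/def2-TZVP//B3LYP-D3(BJ)/def2-SVP in the gas phase lies 4.5 kcal/mol over the calculated value.

From where is it counted? The two partners can also sit together in a complex at the reactant end of the path. The same saddle point carries a barrier of 14.0 kcal/mol above the complex of the two partners, in electronic energy at ωB97M-V/def2-TZVP//B3LYP-D3(BJ)/def2-SVP in the gas phase. Counted from the complex of the two partners the barrier in electronic energy at B3LYP-D3(BJ)/def2-SVP in the gas phase is 9.2 kcal/mol higher than counted from the separated molecules. The depth of the complex is no sharp number here: in a double-zeta basis close partners borrow each other's basis functions, and that lowers both the complex and the transition state by a few kcal/mol against the separated molecules.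

How far does the number move when the structures stay put and only the method changes? One set of structures, the saddle point and the minima on both sides as optimised at B3LYP-D3(BJ)/def2-SVP, gives a barrier in electronic energy above the separated molecules in the gas phase of 4.1 kcal/mol at B3LYP-D3(BJ)/def2-SVP, 7.5 kcal/mol at ωB97X-D/6-311+G(d,p), 9.4 kcal/mol at ωB97X-D/def2-TZVP and 7.5 kcal/mol at ωB97M-V/def2-TZVP. Two shifts are worth writing down on their own. With B3LYP-D3(BJ)/def2-SVP as the reference, ωB97X-D/6-311+G(d,p)//B3LYP-D3(BJ)/def2-SVP gives a barrier, counted from the separated molecules, that is 3.4 kcal/mol higher, in electronic energy in the gas phase. With B3LYP-D3(BJ)/def2-SVP as the reference, ωB97X-D/def2-TZVP//B3LYP-D3(BJ)/def2-SVP gives a barrier, counted from the separated molecules, that is 5.3 kcal/mol higher, in electronic energy in the gas phase.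

Continuum solvent comes last, with four cases to note. The barrier, counted from the separated molecules, rises by 1.8 kcal/mol on the way from the gas phase into a conductor-like polarizable continuum model of acetonitrile, at B3LYP-D3(BJ)/def2-SVP, in electronic energy. Changing the model, the barrier, counted from the separated molecules, rises by 2.0 kcal/mol on the way from the gas phase into the SMD (solvation model based on density) continuum model of acetonitrile, at B3LYP-D3(BJ)/def2-SVP, in electronic energy. For a second solvent, the barrier, counted from the separated molecules, moves by 1.0 kcal/mol on the way from the gas phase into a conductor-like polarizable continuum model of toluene, at B3LYP-D3(BJ)/def2-SVP, in electronic energy: the two values count as about the same. With its other model, the barrier, counted from the separated molecules, rises by 1.6 kcal/mol on the way from the gas phase into the SMD (solvation model based on density) continuum model of toluene, at B3LYP-D3(BJ)/def2-SVP, in electronic energy.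

Where does the step lead? The path ends at `C[c:5]1[c:1](CO)[c:4](-c2ccc(F)cc2)[n:6][n:9]1C`, with the ring closed and the fluorophenyl ring on C4.

The step delivers a reaction energy of -106.1 kcal/mol between the minima at the two ends of the path, in electronic energy at ωB97M-V/def2-TZVP//B3LYP-D3(BJ)/def2-SVP in the gas phase.

Its two ends also show a reaction energy of -101.8 kcal/mol between the minima at the two ends of the path, in electronic energy at B3LYP-D3(BJ)/def2-SVP in the gas phase.

The calculation finds a reaction energy of -114.1 kcal/mol between the separate, relaxed molecules of the two sides, in electronic energy at ωB97M-V/def2-TZVP//B3LYP-D3(BJ)/def2-SVP in the gas phase.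

The blind forecast of -78.0 kcal/mol for the reaction energy in electronic energy between the separate, relaxed molecules of the two sides at ωB97M-V/def2-TZVP//B3LYP-D3(BJ)/def2-SVP in the gas phase lies 36.1 kcal/mol over the calculated value.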